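Let us start with the step on the board, and you read it with me: `C[B:4](C)[CH2:6]/[CH:2]=[CH:1]\c1cccc(C#N)c1>>C[B:4](C)[C@@H:1](c1cccc(C#N)c1)[CH:2]=[CH2:6]`. The forecaster pictured a small cyclic transition state, with the empty orbital on boron spanning both ends of the allyl unit.

Now read the drawing yourself. B4 carries two methyl groups and sits on the methylene carbon C6. C6 is joined to C2, and C2-C1 is the double bond, with a ring bearing a cyano group on C1. On the right-hand side B4 sits on C1, and the double bond stands between C2 and C6. So the B4-C6 bond breaks, the B4-C1 bond forms, C2-C1 drops to a single bond and C6-C2 rises to a double bond.

The step drawn here, read from left to right, is a 1,3-borotropic shift of an allylboron compound.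

How high should the climb be? The forecaster reasoned that the aryl ring would be conjugated with C1-C2 in the reactant and that the product would give up that conjugation. The forward step should then run uphill, and that should raise the barrier. The forecaster argued that the ring with its cyano group would stabilise negative charge building at C1, and it expected this to lower the transition state somewhat. The forecaster concluded that these effects would partly offset each other, and it guessed one figure for the barrier.

What should the geometry look like? Both boron-carbon distances at the transition state should be stretched. The forecaster argued that B4-C1 would be slightly the longer of the two, and it expected the breaking B4-C6 bond to the bare methylene to be slightly shorter. The forecaster concluded that two distances so nearly equal would make the transition state central, even for an uphill step.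

Now to the calculation, and first a word on how we count energies: barriers are counted from the reactant at its lowest located minimum; unless something else is named they are given in electronic energy, in the gas phase, at PBE0-D3(BJ)/def2-TZVP//B3LYP-D3(BJ)/def2-SVP. Start with the two ends of the step, where the calculation finds a 4.7 kcal/mol reaction energy in electronic energy between the separate, relaxed molecules of the two sides at PBE0-D3(BJ)/def2-TZVP//B3LYP-D3(BJ)/def2-SVP in the gas phase.

Before the height itself, what does a surrounding continuum do to it? Two cases will do. Going from the gas phase to the SMD (solvation model based on density) continuum model of toluene at B3LYP-D3(BJ)/def2-SVP, in electronic energy, moves the barrier, counted from the reactant at its lowest located minimum, by 0.2 kcal/mol, which counts as about the same. Going from the gas phase to the SMD (solvation model based on density) continuum model of acetonitrile at B3LYP-D3(BJ)/def2-SVP, in electronic energy, moves the barrier, counted from the reactant at its lowest located minimum, by 0.1 kcal/mol, which counts as about the same.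

Now the climb itself. In the calculation, on the geometries optimised at B3LYP-D3(BJ)/def2-SVP, the saddle point's and those of the minima on both sides, the barrier in electronic energy above the reactant at its lowest located minimum in the gas phase comes to 17.0 kcal/mol at B3LYP-D3(BJ)/def2-SVP, 12.4 kcal/mol at M06-2X/6-311+G(d,p), 11.5 kcal/mol at PBE0-D3(BJ)/def2-SVP, 14.1 kcal/mol at ωB97X-D/def2-SVP and 12.7 kcal/mol at PBE0-D3(BJ)/def2-TZVP. The blind forecast of 15.0 kcal/mol for the barrier in electronic energy above the reactant at its lowest located minimum at PBE0-D3(BJ)/def2-TZVP//B3LYP-D3(BJ)/def2-SVP in the gas phase was 2.3 kcal/mol too high.

Next, the two distances you were asked to think about. Two lengths frame the bond to C1: B4-C1 at 1.60 Å at the product end of the path and B4-C1 at 1.86 Å at the transition state. The forecast of 2.18 Å for B4-C1 was 0.32 Å too long. The bond to C6 has B4-C6 at 1.59 Å at the reactant end of the path and B4-C6 at 1.85 Å at the transition state. The forecast of 2.08 Å for B4-C6 was 0.23 Å too long. Set the two side by side at the saddle point. B4-C1 at the transition state, 1.86 Å, and B4-C6, 1.85 Å, are about the same.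

We need one more yardstick before going on: the charges are IAO charges and the bond orders are of Wiberg's kind, in the IAO basis, at B3LYP-D3(BJ)/def2-SVP. Where does the charge sit? At boron you find B4 with a charge of 0.35 e at the reactant end of the path and B4 with a charge of 0.20 e at the transition state. At the methylene end you find C6 with a charge of -0.39 e at the reactant end of the path and C6 with a charge of -0.30 e at the transition state.

How far has each bond come? The optimised saddle point has a B4-C1 bond order of 0.55 and a B4-C6 bond order of 0.55. Along the allyl chain it has a C6-C2 bond order of 1.30 and a C2-C1 bond order of 1.22. As shares of the whole change, B4-C1 stands at 58% of its change in bond order, and B4-C6 stands at 45% of its change in bond order. Taking the pair, the two forming and breaking bonds have made 51% of their change in bond order on average, and the computed structure has a synchronicity of 0.87 at the transition state. The path runs in one stage. Concerning the place of the saddle point on that path, the blind forecast that the transition state would be central holds: the saddle point is central.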